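I begin with what is drawn: `C[N+:3](=[CH2:5])[CH-:7]/[C:10](C)=[C:9](/c1ccccn1)[CH3:1]>>C[N:3]([CH3:5])/[CH:7]=[C:10](/C)[C:9](c1ccccn1)=[CH2:1]`. On the left, N3 carries a methyl group and the methylene end C5, and N3 bears the formal positive charge. C7 is bonded to N3 and bears the formal negative charge. C7 is bonded to C10, which carries a methyl group. C10 is double-bonded to C9. C9 holds a pyridine ring, through the ring carbon beside the ring nitrogen, and the methyl carbon C1. H1 is one of the hydrogens on C1. So the reacting atoms lie in one chain: C1, C9, C10, C7, N3, C5. That is six heavy atoms, and I keep them in that sequence.

On the right, the former H1 stands on C5, so C5 is now a methyl group and N3 holds two methyl groups and C7. Neither N3 nor C7 bears a formal charge there. C7 and C10 share a double bond, and C9 and C1 share another. The pyridine ring stays on C9.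

As drawn, from left to right, this step is a [1,6] shift of hydrogen from a methyl group, cis to the dipole on the far carbon of the vinyl group, to the methylene end of a vinyl azomethine ylide, giving an N-methyl-1-aminodiene.

One convention for the bonds: bond orders are Wiberg bond orders in the IAO basis. Now I write down the changes. H1-C5 forms. H1-C1 breaks. C1-C9 rises to a double bond, and so does C10-C7. C9-C10 drops to a single bond, and N3-C5 drops to a single bond.

Next I fix the terms for the walk along the path. Unless the sentence names something else, read every energy as electronic energy at B3LYP-D3(BJ)/def2-SVP in the gas phase and every barrier as measured from the minimum at the reactant end of the path. The path runs in one stage. I follow it from the reactant end.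

I take H1 and its two carbons, C1 and C5. 2% of the way along the stretch of the path in which the bonds change, the electronic energy at B3LYP-D3(BJ)/def2-SVP in the gas phase lies 1.1 kcal/mol above the minimum at the reactant end of the path; H1-C5 measures 1.96 Å (bond order 0.09), H1-C1 measures 1.13 Å (0.85).

Now the top of the climb. Where does the transition state lie? The transition state is reached at 43% of the stretch of the path in which the bonds change. How high is it? This path has a 4.2 kcal/mol barrier at B3LYP-D3(BJ)/def2-SVP in the gas phase, in electronic energy, above the minimum at the reactant end of the path. Beside it stands a 6.8 kcal/mol barrier at ωB97M-V/def2-TZVP//B3LYP-D3(BJ)/def2-SVP in the gas phase, in electronic energy, above the minimum at the reactant end of the path. How far have the bond changes come at that point? Judged by how far the bond changes have come at the transition state, 37% on average (under 40% early, over 60% late), the transition state is early; the per cent of the stretch says where it lies on the way, which is another measure.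

Where does H1 stand at the close of the stretch? 99% of the way along the stretch of the path in which the bonds change, the electronic energy at B3LYP-D3(BJ)/def2-SVP in the gas phase lies 13.8 kcal/mol below the minimum at the reactant end of the path; H1-C5 measures 1.11 Å (bond order 0.89), H1-C1 measures 2.00 Å (0.05). At 99% of that stretch the path is not yet at its end: the energy there lies 7.2 kcal/mol above the minimum at the product end of the path. The step has a reaction energy of -21.0 kcal/mol at B3LYP-D3(BJ)/def2-SVP in the gas phase, in electronic energy, between the minima at the two ends of the path.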